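Put yourself in the seat of somebody who sees only the two drawings. The forecaster thought at once of the carbon-carbon single bond that has to be given up. Here are the drawings: the carbamic acid `N[C:2](O)=[O:7]` and the conjugated imine `[H]/N=[CH:3]\[CH:5]=C`, and on the other side one molecule, `[H]/N=[CH:3]\[O:7][C@:2](N)(O)[CH:5]=C`. What has to change? C2-C5 forms, O7-C3 forms, and C3-C5 breaks. The four reacting atoms C2, O7, C3 and C5 make up a ring of four atoms at the transition state.

How did the reasoning go from there? The forecaster reasoned that a carbonyl double bond trading places with a carbon-carbon single bond in a four-centre arrangement would be electronically very unfavourable. It reasoned that cutting a bond between two conjugated carbons would cost a great deal before any new bond could pay it back. The barrier was therefore expected to stand well above that of ordinary additions to a carbonyl group. The forecaster thought that the amino and hydroxyl groups on C2 should make that carbon reluctant to take on C5. It reasoned that the imine nitrogen should make C3 somewhat electrophilic toward O7. The forecaster pictured the new oxygen-carbon contact as the tighter of the two forming contacts, and it pictured the carbon-carbon contact as somewhat longer. The product was expected to lose the conjugation of the imine and to lie mildly above the reactants. The forecaster concluded that this should place the transition state in the middle of the transformation.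

Now you turn to the calculation.

The RGD1 data set reports no path followed from this saddle point at a DFT level; it assigned the saddle point to this reaction with a trained classifier. The saddle point and the energies are the set's: electronic energies at B3LYP-D3/TZVP in the gas phase, each side as the set optimised it, each molecule on its own. Ours, at B3LYP-D3(BJ)/def2-SVP on the set's geometries, are the bond orders (Wiberg, IAO basis) and the IAO charges.

Look at the geometry of the four-membered ring. For the new carbon-carbon contact the optimised saddle point has a C2-C5 distance of 2.05 Å at the transition state. On that length, the forecast of 2.15 Å for C2-C5 came out 0.10 Å too long, which counts as a hit. And the oxygen-carbon contact? There the structure shows an O7-C3 distance of 1.54 Å. The forecast of 2.02 Å for O7-C3 came out 0.48 Å too long. The bond that breaks appears with a C3-C5 distance of 1.81 Å.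

How far has each bond changed at the saddle point? The bond orders speak to that: C2-C5 has made 36% of its change in bond order, and O7-C3 has made 71% of its change in bond order. For the breaking bond, C3-C5 has made 46% of its change in bond order. Setting the two forming bonds side by side, the bond order of C2-C5 at the transition state, 0.35, is smaller than that of O7-C3, 0.73. The carbonyl bond itself is part of the ring, and it comes with a bond order of 1.08 for C2-O7 at the transition state. Over the set of bonds, the three forming and breaking bonds have made 51% of their change in bond order on average. As to where the saddle point stands between the two sides, the blind forecast that the transition state would be central holds: the saddle point is central.

What about the energies? The two sides differ by a reaction energy of 6.0 kcal/mol. For the way back, you find a reverse barrier above the product that comes to 75.2 kcal/mol. In the forward direction the calculation gives a barrier of 81.2 kcal/mol above the separate reactants. Against that height, the blind forecast of 58.0 kcal/mol for the barrier came out 23.2 kcal/mol too low.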